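On the left of `Clc1cccc([C:8]#[CH:9])c1.C[B:1](C)[Cl:3]>>C[B:1](C)/[CH:9]=[C:8](/c1cccc(Cl)c1)[Cl:3]`, C9 is the end of the alkyne and carries a hydrogen, while C8 carries the benzene ring, which has its own chlorine meta to the alkyne. In the second molecule, boron B1 carries two methyl groups and the chlorine atom Cl3.

The step drawn here, read from left to right, is a haloboration of an alkyne, boron and the halogen adding to one side over four centres.

Which bonds change? C9-B1 forms, C8-Cl3 forms, and B1-Cl3 breaks. C9-C8 is a triple bond on the left and a double bond on the right. The product has boron on C9 and chlorine on C8, with the hydrogen still on C9 and the ring still on C8.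

The saddle point of this step and the minima on both sides were optimised at B3LYP-D3(BJ)/def2-SVP. Each other level named below is a single point on those structures. Two things are open. How high is the barrier of this step, and how far does the number differ from level to level? And what energy lies between the two sides?

Unless something else is named, barriers are counted from the separated molecules and given in electronic energy, in the gas phase, at B3LYP-D3(BJ)/def2-SVP.

The shifts come first. The opening single point keeps the method of the optimisation and changes the basis set: with B3LYP-D3(BJ)/def2-SVP as the reference, B3LYP-D3(BJ)/def2-TZVP//B3LYP-D3(BJ)/def2-SVP gives a barrier, counted from the separated molecules, that is 2.7 kcal/mol higher, in electronic energy in the gas phase. Next stands PBE0-D3(BJ)/def2-TZVP, with the basis set of the level just named: with B3LYP-D3(BJ)/def2-SVP as the reference, PBE0-D3(BJ)/def2-TZVP//B3LYP-D3(BJ)/def2-SVP moves the barrier, counted from the separated molecules, by no more than 0.1 kcal/mol, in electronic energy in the gas phase: the two values count as about the same. Then ωB97X-D/def2-SVP returns to the basis set of the optimisation: with B3LYP-D3(BJ)/def2-SVP as the reference, ωB97X-D/def2-SVP//B3LYP-D3(BJ)/def2-SVP gives a barrier, counted from the separated molecules, that is 3.4 kcal/mol higher, in electronic energy in the gas phase.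

The remaining two levels share one functional and differ in basis set. For the first of them, with B3LYP-D3(BJ)/def2-SVP as the reference, M06-2X/6-31G(d)//B3LYP-D3(BJ)/def2-SVP gives a barrier, counted from the separated molecules, that is 4.7 kcal/mol higher, in electronic energy in the gas phase. For the second, with B3LYP-D3(BJ)/def2-SVP as the reference, M06-2X/6-311+G(d,p)//B3LYP-D3(BJ)/def2-SVP gives a barrier, counted from the separated molecules, that is 6.8 kcal/mol higher, in electronic energy in the gas phase.

What are the barriers themselves, in the same order? In the calculation, the starting value is a barrier of 11.9 kcal/mol in electronic energy above the separated molecules at B3LYP-D3(BJ)/def2-SVP in the gas phase. Then comes a barrier of 14.6 kcal/mol in electronic energy above the separated molecules at B3LYP-D3(BJ)/def2-TZVP//B3LYP-D3(BJ)/def2-SVP in the gas phase. The next single point has a barrier of 11.8 kcal/mol in electronic energy above the separated molecules at PBE0-D3(BJ)/def2-TZVP//B3LYP-D3(BJ)/def2-SVP in the gas phase. After it stands a barrier of 15.3 kcal/mol in electronic energy above the separated molecules at ωB97X-D/def2-SVP//B3LYP-D3(BJ)/def2-SVP in the gas phase. The pair that shares a functional has a barrier of 16.6 kcal/mol in electronic energy above the separated molecules at M06-2X/6-31G(d)//B3LYP-D3(BJ)/def2-SVP in the gas phase, and then a barrier of 18.7 kcal/mol in electronic energy above the separated molecules at M06-2X/6-311+G(d,p)//B3LYP-D3(BJ)/def2-SVP in the gas phase.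

Now the reaction energies, from the alkyne and the boron chloride on one side to `CB(C)/C=C(\Cl)c1cccc(Cl)c1` on the other. The level of the optimisation has a -14.7 kcal/mol reaction energy in electronic energy between the separate, relaxed molecules of the two sides at B3LYP-D3(BJ)/def2-SVP in the gas phase. The change of basis set brings a -11.3 kcal/mol reaction energy in electronic energy between the separate, relaxed molecules of the two sides at B3LYP-D3(BJ)/def2-TZVP//B3LYP-D3(BJ)/def2-SVP in the gas phase. Next comes a -15.7 kcal/mol reaction energy in electronic energy between the separate, relaxed molecules of the two sides at PBE0-D3(BJ)/def2-TZVP//B3LYP-D3(BJ)/def2-SVP in the gas phase. The following single point has a -14.4 kcal/mol reaction energy in electronic energy between the separate, relaxed molecules of the two sides at ωB97X-D/def2-SVP//B3LYP-D3(BJ)/def2-SVP in the gas phase. The closing pair has a -12.9 kcal/mol reaction energy in electronic energy between the separate, relaxed molecules of the two sides at M06-2X/6-31G(d)//B3LYP-D3(BJ)/def2-SVP in the gas phase, and then a -9.9 kcal/mol reaction energy in electronic energy between the separate, relaxed molecules of the two sides at M06-2X/6-311+G(d,p)//B3LYP-D3(BJ)/def2-SVP in the gas phase.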